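How far along its path does the saddle point of this step lie, and does the step go with others of its class?

That is a good thing to ask, and we can begin with the groups on and next to the reacting atoms, all of which can be read straight from the drawing: `CCC(=O)/[CH:1]=[CH:8]/[CH2:7][B:9]1OCCO1>>CCC(=O)[C@@H:1]([CH:8]=[CH2:7])[B:9]1OCCO1`. Look at the left side. C1 carries one hydrogen and the carbonyl carbon of a ketone, and that carbonyl carbon carries an ethyl group in turn, so C1 bears a propanoyl group. C1 is joined by a double bond to C8, which carries one hydrogen. C8 is bonded to C7, a methylene group with two hydrogens, and C7 holds the boron atom B9. B9 has two oxygen atoms on it, and a two-carbon bridge links these oxygens, so the boron stands in a five-membered ring made of one boron, two oxygens and two carbons.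

The step drawn here, read from left to right, is a 1,3-borotropic shift of an allylboron compound.

Now let us go through the changes one at a time, with the drawing beside you. The boron starts on C7 and ends on C1, the other end of the three-carbon unit C7, C8, C1. So one bond forms, B9-C1, and one bond breaks, B9-C7. The carbon chain answers this in the same step: C7-C8 rises to a double bond, and C8-C1 drops to a single bond.

Read the result on the right side, `[CH2:7]=[CH:8][C@@H:1]([B:9]1OCCO1)C(=O)CC`. C1 now holds four different neighbours: one hydrogen, the carbonyl carbon, B9 and C8. It is a stereocentre, drawn with one definite configuration. C8 and C7 make up a vinyl group, with C7 as its methylene end. The boron and the ketone, which stood at opposite ends of the chain on the left, now sit on the same carbon, C1. Each hydrogen stays where it was: C1 and C8 keep one each, and C7 keeps two. The five-membered ring at boron and the propanoyl group come through with their own bonds as drawn on the left. The two bonds to watch on this path are the two at boron, B9-C1 and B9-C7.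

At B3LYP-D3(BJ)/def2-SVP in the gas phase: electronic energies, counted from the minimum at the reactant end of the path; a bond's progress is the share made of its change in Wiberg bond order between the path's two ends. This step's barrier is 37.6 kcal/mol and its reaction energy +3.4 kcal/mol. The saddle point in numbers: B9-C1 1.89 Å (bond order 0.43) and B9-C7 1.89 Å (bond order 0.45). The 52 steps of its class, computed alike, have a median of 54% for how far the two forming and breaking bonds have come at the saddle point, and eight of ten lie between 51% and 58%; here it is 50% on the mean: this step lies at the lower edge of that span, within a point of its end. Up to a reaction energy of +5.4 kcal/mol, their median, these steps make up the less uphill half, with saddle points at a median of 53%; the other half at 54%: within a point of each other: in this class the two halves do not part; this step is of the less uphill half. Beside two other classes computed alike, from the most downhill on, each with its median reaction energy and the median of how far the bonds have come at its saddle points: a 1,2-shift of hydrogen in a singlet carbene, 74 steps: -53.6 kcal/mol, 48%; a 1,3-dipolar cycloaddition of an azimine to an alkene, 183 steps: -29.1 kcal/mol, 39%; this step's class, 52 steps: +5.4 kcal/mol, 54%. On a next step of this step's class allow for 4 points to either side of the class's median: eight of ten or more of its steps lie within that.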